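In `O=[C:7]=[C:2](F)F.CC[C:8]#[CH:4]>>CC[C:8]1=[CH:4][C:7](=O)[C:2]1(F)F` we have two bonds to make, C2-C8 and C7-C4, and nothing to break outright. C2-C7 drops to a single bond. C4-C8 is drawn triple on the left and double on the right. Let us read the labels on the board: C7 carries the oxygen, C2 carries the two fluorines, C8 carries the ethyl group and C4 carries the hydrogen. With both new bonds in place, C2, C7, C4 and C8 close a four-membered ring, and the carbon-oxygen double bond on C7 stands on both sides of the arrow. The step drawn here, read from left to right, is a [2+2] cycloaddition of a ketene with an alkyne to a cyclobutenone.

We have the saddle point and the minima on both sides, all optimised at B3LYP-D3(BJ)/def2-SVP in gas phase, and every other level we write down today is a single point on those geometries. Two things are open. How high does the saddle point lie? And how far does that number differ from level to level?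

Before we write any energy, one convention for the board: unless the sentence names something else, read every energy as electronic energy at B3LYP-D3(BJ)/def2-SVP in the gas phase and every barrier as measured from the separated molecules. Our starting value is a barrier that comes to 1.1 kcal/mol above the separated molecules, in electronic energy at B3LYP-D3(BJ)/def2-SVP in the gas phase. The path also holds a complex of the two molecules, and from there the saddle point carries a barrier that comes to 6.0 kcal/mol above the complex of the two partners, in electronic energy at B3LYP-D3(BJ)/def2-SVP in the gas phase. Counted from the complex of the two partners the barrier in electronic energy at B3LYP-D3(BJ)/def2-SVP in the gas phase is 4.9 kcal/mol higher than counted from the separated molecules. Keep basis-set superposition in mind: with a double-zeta basis, partners that sit close use each other's basis functions, so the complex and the saddle point both come out a few kcal/mol too low relative to the separated molecules.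

Now we leave the geometries untouched and turn to the other levels. We keep the functional and change the basis set. This single point brings us to a barrier that comes to 2.9 kcal/mol above the separated molecules, in electronic energy at B3LYP-D3(BJ)/def2-TZVP//B3LYP-D3(BJ)/def2-SVP in the gas phase. Next we change the functional and keep that basis set. This second single point gives us a barrier that comes to 6.4 kcal/mol above the separated molecules, in electronic energy at ωB97X-D/def2-TZVP//B3LYP-D3(BJ)/def2-SVP in the gas phase.

Now the reaction as a whole, from the two molecules on the left to the ring `CCC1=CC(=O)C1(F)F` on the right. The opening entry on this line of the board is a reaction energy that comes to -74.6 kcal/mol between the separate, relaxed molecules of the two sides, in electronic energy at B3LYP-D3(BJ)/def2-SVP in the gas phase. Beside it we write a reaction energy that comes to -68.5 kcal/mol between the separate, relaxed molecules of the two sides, in electronic energy at B3LYP-D3(BJ)/def2-TZVP//B3LYP-D3(BJ)/def2-SVP in the gas phase. The third entry is a reaction energy that comes to -74.0 kcal/mol between the separate, relaxed molecules of the two sides, in electronic energy at ωB97X-D/def2-TZVP//B3LYP-D3(BJ)/def2-SVP in the gas phase.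

Back to the saddle point. We set each barrier beside the one at the level of the geometries, taking the levels in the same order as before. From B3LYP-D3(BJ)/def2-SVP to B3LYP-D3(BJ)/def2-TZVP//B3LYP-D3(BJ)/def2-SVP the barrier, counted from the separated molecules, rises by 1.8 kcal/mol; both barriers are in electronic energy in the gas phase. And for the second single point, from B3LYP-D3(BJ)/def2-SVP to ωB97X-D/def2-TZVP//B3LYP-D3(BJ)/def2-SVP the barrier, counted from the separated molecules, rises by 5.3 kcal/mol; both barriers are in electronic energy in the gas phase.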